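`N#Cc1ccc([C:7](=[O:6])[CH2:2][C:9](=[O:5])[O-:4])cc1`

One bond has to break in this step: C9-C2, which joins the carboxylate carbon C9 to the methylene carbon C2. The drawing shows no new bond between atoms that start apart. The reaction as drawn is `N#Cc1ccc([C:7](=[O:6])[CH2:2][C:9](=[O:5])[O-:4])cc1>>N#Cc1ccc([C:7]([O-:6])=[CH2:2])cc1.[C:9](=[O:5])=[O:4]`. As drawn, from left to right, this step is a loss of carbon dioxide from a beta-keto carboxylate. The reactant, `N#Cc1ccc([C:7](=[O:6])[CH2:2][C:9](=[O:5])[O-:4])cc1`, is built on a six-membered benzene ring with two groups on opposite ring positions: a cyano group and the carbonyl carbon C7. C7 carries O6 in a double bond and is joined to C2, a methylene carbon with two hydrogens. C2 is joined in turn to C9, which carries O5 in a double bond and O4 in a single bond, and the formal negative charge stands on O4. Two species stand on the right of the arrow. One is `N#Cc1ccc([C:7]([O-:6])=[CH2:2])cc1`, where the ring and the cyano group are kept, C2 is a terminal methylene end, and the formal negative charge stands on O6. The other is `[C:9](=[O:5])=[O:4]`, with C9 doubly bonded to O5 and to O4. Reading the two sides against each other, C2-C7 rises to a double bond, C7-O6 drops to a single bond, and O4-C9 rises to a double bond. The negative charge moves in the drawing from O4 to O6.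

The path can now be followed from the reactant end, and one convention comes ahead of any energy: what follows is electronic energy at B3LYP-D3(BJ)/ma-def2-SVP (with p functions on hydrogen) in a conductor-like polarizable continuum model of water, with each barrier counted from the minimum at the reactant end of the path, wherever nothing else is named; the geometries were optimised in that medium too. For the bonds, the charges are IAO charges and the bond orders are of Wiberg's kind, in the IAO basis. Along the path the bonds change in one stage. The bond to watch along it is C9-C2. Where on the stretch does C9-C2 reach the midpoint of its change? C9-C2 has made half of its change by 46% of the stretch of the path in which the bonds change. The bond between C9 and C2 is again the one to read: the point at 49% of the stretch of the path in which the bonds change has an electronic energy at B3LYP-D3(BJ)/ma-def2-SVP (with p functions on hydrogen) in a conductor-like polarizable continuum model of water of 18.9 kcal/mol above the minimum at the reactant end of the path, with 2.16 Å for C9-C2 (bond order 0.42). Where does the transition state lie? The transition state is reached at 75% of the stretch of the path in which the bonds change. How far has the breaking bond come there? Early or late is judged here by the bond order: the breaking bond has come 82% of its way at the transition state (early under 40%, late over 60%), which makes it late; the place on the way, in per cent of the stretch, is a second measure. How high is that transition state? In the calculation, the climb to it comes out as a 21.9 kcal/mol barrier in electronic energy above the minimum at the reactant end of the path at B3LYP-D3(BJ)/ma-def2-SVP (with p functions on hydrogen) in a conductor-like polarizable continuum model of water, with a 22.1 kcal/mol barrier in electronic energy above the minimum at the reactant end of the path at ωB97M-V/def2-TZVP//B3LYP-D3(BJ)/ma-def2-SVP (with p functions on hydrogen) in a conductor-like polarizable continuum model of water beside it. Then C9 and C2 are the atoms to look at once more: the point at 97% of the stretch of the path in which the bonds change has an electronic energy at B3LYP-D3(BJ)/ma-def2-SVP (with p functions on hydrogen) in a conductor-like polarizable continuum model of water of 21.1 kcal/mol above the minimum at the reactant end of the path, with 2.72 Å for C9-C2 (bond order 0.06). The calculation puts the step at a reaction energy of 19.7 kcal/mol in electronic energy between the minima at the two ends of the path at B3LYP-D3(BJ)/ma-def2-SVP (with p functions on hydrogen) in a conductor-like polarizable continuum model of water.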